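A: The forecaster could see the structures and the bonds that change, and it could see no computed number: `[C@H]1(C[C@](C)(c2[c:2](nc(NC3CCC3)c(=O)n21)[Cl:6])C(NC)=O)C(=O)NCc1ccc(/C(=N/[H])N)cc1.C1CCC[NH:7]1>>C1[C@](C)(c2n([C@@H]1C(NCc1ccc(cc1)/C(=N/[H])N)=O)c(=O)c(n[c:2]2[NH+:7]1CCCC1)NC1CCC1)C(=O)NC.[Cl-:6]`.

B: What do the two drawn sides show?

A: C2 bears chlorine on the ring, and the pyrrolidine brings N7 with its hydrogen. C2-N7 forms and C2-Cl6 breaks. In the product N7 keeps that hydrogen and carries a positive charge, and the second product is chloride. As drawn, the step is an attack by a neutral amine on a chlorine-bearing heteroaryl carbon.

B: So how would someone with the structures alone judge the barrier?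

A: The forecaster reasoned that the step would create separated charge in the gas phase. It expected that to push the barrier up. It judged C2 to be a poor electrophile because the cyclobutylamino group and the lactam nitrogen should donate into the ring. The neighbouring ring nitrogen and the lactam carbonyl could help only a little, in the forecaster's view. The quaternary centre on the adjacent ring carbon should hinder the approach of the amine.

B: Was any relief in sight?

A: The forecaster thought that a weak contact between the hydrogen on N7 and the departing chlorine would temper the barrier slightly.

B: What look did it give the transition state?

A: The forecaster pictured N7 substantially bonded to C2 at the transition state, with the carbon-chlorine bond clearly stretched.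

B: Then the calculation. How high is the climb?

A: Energies are gas-phase electronic energy, counted from the two partners' complex. A neural network potential named OrbMol v2 produced the energies and coordinates. The climb comes out as a barrier of 31.2 kcal/mol. The blind guess of 37.0 kcal/mol for the barrier came out 5.8 kcal/mol too high. Just one starting arrangement and conformer of the partners was followed.

B: And the energy of the whole step?

A: For the step as drawn, the calculation returns a reaction energy of -17.4 kcal/mol, between the minima at either end, where the products remain together as an ion pair.

B: What do the bonds look like at the saddle point?

A: Charges and Wiberg bond orders are those of GFN2-xTB. The optimised structure shows C2-N7 with a bond order of 0.55 in the transition structure beside C2-Cl6 with a bond order of 0.71. The substrate has taken up electron density at the saddle point, and the pyrrolidine has given up electron density at the transition state.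

B: Now the lengths, with C2-N7.

A: The product has C2-N7 measuring 1.46 Å at the end of the path, and the saddle point has a C2-N7 distance of 1.76 Å in the transition structure. The guess of 1.70 Å for C2-N7 turned out 0.06 Å too short.

B: And C2-Cl6?

A: The reactant has C2-Cl6 measuring 1.73 Å at the reactant end, and the saddle point has C2-Cl6 at 1.96 Å at the saddle. The forecast of 2.30 Å for C2-Cl6 was 0.34 Å too long. The potential mimics ωB97M-V with def2-TZVPD. The energy of the saddle point was lowered by three tenths of a kcal/mol, to match DFT on steps of this kind. The drawing leaves out a hydrogen bond from a hydrogen on nitrogen of the pyrrolidine to a carbonyl oxygen of the substrate, present at the end.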